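The groups at the reacting atoms can be read off the reaction as drawn, `C[c:2]1[n:10][n:1][cH:7][n:11][n:5]1.CCC[CH:6]=[CH2:9]>>CCC[C@@H:6]1[C@@H:7]2[N:1]=[N:10][C@@:2](C)([N:5]=[N:11]2)[CH2:9]1`. As drawn, from left to right, this step is a Diels-Alder reaction of an azine with an alkene.

The azine `C[c:2]1[n:10][n:1][cH:7][n:11][n:5]1` is a six-membered ring of two carbons and four nitrogens, in the ring sequence C2, N10, N1, C7, N11, N5. C2 carries a methyl group and C7 carries a hydrogen. Each of these carbons stands between two nitrogens: C2 is bonded to N5 and N10, and C7 is bonded to N1 and N11. The four nitrogens carry no substituent, and they lie in two directly bonded pairs, N10 with N1 and N5 with N11. The alkene `[CH2:9]=[CH:6]CCC` has its double bond at the end of the chain: C9 is a methylene end with two hydrogens, and C6 carries one hydrogen and a propyl group.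

Two bonds form, both between the two molecules. C2-C9 joins the ring carbon that bears the methyl group to the methylene end, and C7-C6 joins the ring carbon that bears the hydrogen to the alkene carbon that bears the propyl group. C9-C6 drops to a single bond. In the azine ring, C2-N5, C2-N10, N1-C7 and N11-C7 each drop to a single bond, while N5-N11 and N10-N1 each rise to a double bond.

The product `CCC[C@H:6]1[CH2:9][C@:2]2(C)[N:5]=[N:11][C@H:7]1[N:1]=[N:10]2` is bicyclic and retains all four nitrogens. C2 and C7 are its bridgeheads, linked by three bridges of two atoms each: N10-N1, N5-N11 and C9-C6. C2 now bears the methyl group, two nitrogens and C9, and C7 bears its hydrogen, two nitrogens and C6.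

Gas phase, electronic energies, barriers from the separated molecules; the geometries come from B3LYP-D3(BJ)/def2-SVP. The barrier of this step: 12.0 kcal/mol at M06-2X/def2-TZVP; 12.5 kcal/mol at ωB97M-V/def2-TZVP; the move, +0.5 kcal/mol. The 221 steps of its class computed alike show +0.3 kcal/mol in the median for that change, eight of ten between -0.1 kcal/mol and +0.6 kcal/mol: this step lies inside that span. The class's median move, +0.3 kcal/mol, is small: what counts on a next step of this class computed alike is the allowance: the barrier at M06-2X/def2-TZVP with the median added came within 0.4 kcal/mol of the barrier at ωB97M-V/def2-TZVP in eight of ten or more of these steps. For this step the sum is 12.3 kcal/mol and the barrier at ωB97M-V/def2-TZVP 12.5 kcal/mol: 0.2 kcal/mol apart, within the allowance.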